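`CC[c:8]1o[cH:7][cH:4][cH:2]1.N#C[C:3]#[C:6]C#N`

Notes for later me, on one position only: the group on C8, tried as ethyl, phenyl, methoxy and methylthio. The rest of the reaction stays the same across the four. The ethyl case as drawn: `CC[c:8]1o[cH:7][cH:4][cH:2]1.N#C[C:3]#[C:6]C#N>>CC[C@:8]12O[C@H:7]([CH:4]=[CH:2]1)[C:6](C#N)=[C:3]2C#N`. The other three ring partners are `c1ccc(-c2ccco2)cc1`, `COc1ccco1` and `CSc1ccco1`, and each of them meets the same alkyne, `N#CC#CC#N`, with its two cyano groups.

Reading the drawing. The five-membered ring holds one oxygen, flanked by C8 and C7. C8 carries the group and C7 carries a hydrogen. C2 and C4 complete the ring, C2 bonded to C8 and C4 bonded to C7. In the alkyne, C3 and C6 are the triple-bonded carbons, each bearing a cyano group. Two bonds form: C8-C3 and C7-C6. Across the drawing, C8-C2 and C4-C7 drop to single bonds, C2-C4 rises to a double bond, and C3-C6 goes from triple to double. At the transition state the reacting atoms form a ring of six atoms in every member, running C8, C2, C4, C7, C6, C3 and back to C8. In the drawn product the ring oxygen bridges C8 and C7, and the six carbons C8, C2, C4, C7, C6 and C3 make up a ring with two double bonds, C2-C4 and C3-C6.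

Where does the variation sit? Directly on a reacting atom: the group is bonded to C8, which takes up one of the new bonds. C7, the carbon that takes up the other, is the same in all four. The four groups split into two pairs by the atom that joins them to C8. Ethyl and phenyl attach through carbon, a saturated one in ethyl and a ring carbon in phenyl. Methoxy and methylthio attach through oxygen and sulfur, each with a methyl behind it. That puts two oxygens on C8 in the methoxy case, and an oxygen and a sulfur in the methylthio case. Ring size at the transition state gives no grouping, and neither does the partner.

Open questions for this series: how high is each barrier, what shifts from member to member along with it, and how do the two new bonds share the work?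

Energies now. For later me, the setting, unless another is named: electronic energy, ωB97M-V/def2-TZVP//B3LYP-D3(BJ)/def2-SVP, the gas phase; a barrier is measured from the separated molecules. The four barriers stand like this: in rising order of the barrier in electronic energy above the separated molecules at ωB97M-V/def2-TZVP//B3LYP-D3(BJ)/def2-SVP in the gas phase: the methoxy member, 10.5 kcal/mol; the ethyl member, 12.3 kcal/mol; the methylthio member, 13.8 kcal/mol, and the phenyl member, 14.3 kcal/mol, about the same. The spread over the series is a range of 3.8 kcal/mol between the lowest and the highest value of the barrier in electronic energy above the separated molecules at ωB97M-V/def2-TZVP//B3LYP-D3(BJ)/def2-SVP in the gas phase in the series.

The quantity to try next is the reaction energy, the same two sides compared at their relaxed ends. Here the calculation places them in rising order of the reaction energy in electronic energy between the separate, relaxed molecules of the two sides at ωB97M-V/def2-TZVP//B3LYP-D3(BJ)/def2-SVP in the gas phase: the methoxy member, -25.2 kcal/mol; the ethyl member, -23.9 kcal/mol; the methylthio member, -22.4 kcal/mol; the phenyl member, -20.1 kcal/mol. Does the reaction energy go along with the barrier here?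

Among the four members, in every pair that differs in both, the lower barrier in electronic energy above the separated molecules at ωB97M-V/def2-TZVP//B3LYP-D3(BJ)/def2-SVP in the gas phase goes with the lower reaction energy between the separate, relaxed molecules of the two sides.

Now to the transition states themselves. How long is each forming bond at that point? For the bond at the substituted carbon, the optimised structures come out in rising order of the length of C8-C3 at the transition state: the ethyl member, 2.23 Å; the phenyl member, 2.44 Å; the methylthio member, 2.51 Å, and the methoxy member, 2.53 Å, about the same. The bond at the other end of the ring comes out in rising order of the length of C7-C6 at the transition state: the phenyl member, 1.90 Å, and the methylthio member, 1.91 Å, about the same; the methoxy member, 1.96 Å; the ethyl member, 2.07 Å. And the C8-C3 distance at the transition state, beside the barrier?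

Among the four members, in two of the four pairs that differ in both, the lower barrier in electronic energy above the separated molecules at ωB97M-V/def2-TZVP//B3LYP-D3(BJ)/def2-SVP in the gas phase goes with the shorter C8-C3 distance at the transition state, in the other two with the longer: the two do not go one way together; in one further pair the barrier differs though that distance does not.

Next up, the progress of the new bonds. For this and for the rest of these notes, by bond order is meant the Wiberg bond order in the IAO basis, by charge the IAO charge, at B3LYP-D3(BJ)/def2-SVP. How far have the forming bonds come? For the two carbon-linked groups, the two forming bonds have made 40% of their change in bond order on average at the transition state of the ethyl member, and the two forming bonds have made 40% of their change in bond order on average at the transition state of the phenyl member. For the other pair, the two forming bonds have made 35% of their change in bond order on average at the transition state of the methoxy member, and the two forming bonds have made 38% of their change in bond order on average at the transition state of the methylthio member.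

Where on the path do the four stand? The transition state of the ethyl member is early, the transition state of the methoxy member is early, and the transition state of the methylthio member is early. The phenyl case gets its own line: the transition state of the phenyl member is central.

How evenly do the two bonds change? The calculation has a synchronicity of 0.88 at the transition state of the ethyl member, and beside it a synchronicity of 0.61 at the transition state of the phenyl member. The oxygen- and sulfur-linked groups carry a synchronicity of 0.54 at the transition state of the methoxy member and a synchronicity of 0.57 at the transition state of the methylthio member.

Which of the two new bonds has come further, member by member? In the methoxy case, at the transition state of the methoxy member, C7-C6 is further along than C8-C3. The other two cases read at the transition state of the phenyl member, C8-C3 is less advanced than C7-C6, and at the transition state of the methylthio member, C8-C3 is less advanced than C7-C6.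

One quantity remains, and it belongs to the atom that carries the group. For that atom the calculation finds, in rising order of the charge on C8 at the transition state: the methylthio member, 0.09 e; the ethyl member, 0.23 e, and the phenyl member, 0.23 e, about the same; the methoxy member, 0.42 e. Does the charge on C8 at the transition state go along with the barrier?

Among the four members, in every pair that differs in both, the lower barrier in electronic energy above the separated molecules at ωB97M-V/def2-TZVP//B3LYP-D3(BJ)/def2-SVP in the gas phase goes with the more positive charge on C8 at the transition state; in one further pair the barrier differs though that charge does not.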